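`CN(C)C(=O)[C@H:6]([C:2]#[CH:1])[O:5][CH:4]=[CH2:7]`

The bond to be made is C7-C1 and the bond to be broken is O5-C6, both read from the reaction as drawn: `CN(C)C(=O)[C@H:6]([C:2]#[CH:1])[O:5][CH:4]=[CH2:7]>>CN(C)C(=O)[CH:6]=[C:2]=[CH:1][CH2:7][CH:4]=[O:5]`. The step drawn here, read from left to right, is a propargyl Claisen-type [3,3]-sigmatropic rearrangement to an allene. The reactant `[CH:1]#[C:2][C@H:6]([O:5][CH:4]=[CH2:7])C(=O)N(C)C` is built around one stereocentre, C6. This carbon bears one hydrogen and three substituents: the carbonyl carbon of a dimethylamide group, the alkyne carbon C2 and the ether oxygen O5. The alkyne runs from C2 to C1, and C1, its terminal carbon, bears one hydrogen. On its other side O5 is bonded to C4 of a vinyl group, in which C4 bears one hydrogen and C7 is a methylene end with two hydrogens. The chain of reacting atoms runs C7, C4, O5, C6, C2, C1, and its two ends, C7 and C1, are unbonded in the reactant. At the saddle point these atoms form a ring of six atoms, s-cis in shape, and the dimethylamide group stands outside that ring, on C6. Four further bonds change order. C4-O5 rises to a double bond and C7-C4 drops to a single bond. C6-C2 rises to a double bond, and C2-C1, a triple bond in the reactant, is a double bond in `CN(C)C(=O)[CH:6]=[C:2]=[CH:1][CH2:7][CH:4]=[O:5]`. New in the product are an aldehyde at C4, with O5 as its carbonyl oxygen, and an allene in which C2 is doubly bonded to both C6 and C1. C6 retains its hydrogen and the dimethylamide group, and C1 now bears the methylene carbon C7, which links the allene to the aldehyde. Geometries from B3LYP-D3(BJ)/def2-SVP; on them electronic energies in the gas phase, barriers from the reactant at its lowest located minimum. This step's barrier is 34.8 kcal/mol at M06-2X/def2-TZVP and 33.4 kcal/mol at ωB97M-V/def2-TZVP: it moves by -1.4 kcal/mol. In its class, 112 steps computed alike, the same change comes to -1.2 kcal/mol in the median and to between -1.8 kcal/mol and -0.9 kcal/mol in eight of ten: this step lies inside that span. Add the class's median to a barrier at M06-2X/def2-TZVP: in eight of ten or more of these steps the sum lay within 0.6 kcal/mol of the barrier at ωB97M-V/def2-TZVP; on a next step of the class allow for as much. On this step itself 34.8 kcal/mol with the median added gives 33.6 kcal/mol, 0.2 kcal/mol from the 33.4 kcal/mol at ωB97M-V/def2-TZVP: within that allowance.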